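`C=[C:6]1O[C:3](O)=[CH:9][N:2]1C`

The bonds of this step change in a ring of four reacting atoms at the saddle point, N2, C6, C3 and C9, and the reaction as drawn is `C=[C:6]1O[C:3](O)=[CH:9][N:2]1C>>C=[C:6]1O[C@:3]1(O)/[CH:9]=[N:2]/C`. The class of this step gathers steps that start from one molecule, drawn from two public data sets and recomputed at one level, in each of which, as here, a carbon-carbon bond forms, a carbon-nitrogen bond breaks, a carbon-nitrogen single bond becomes a double bond and a carbon-carbon double bond becomes a single bond. For the class it counts which bonds change and which of them share an atom, nothing else in the molecule; no member has more than 10 non-hydrogen atoms. The reactant is a five-membered ring of C6, the ring oxygen, C3, C9 and N2. C6 stands between the ring oxygen and N2 and carries an exocyclic methylene group by a double bond. C3 carries a hydroxyl group and is bonded to the ring oxygen, and its double bond runs to C9, which bears one hydrogen. N2 carries a methyl group and is bonded to both C9 and C6. In the step the new bond C3-C6 forms across the ring and N2-C6 breaks. C3-C9 drops to a single bond and N2-C9 rises to a double bond. The product holds a three-membered ring of C3, C6 and the ring oxygen, with the methylene group on C6. C3 now bears the hydroxyl group, the ring oxygen, C6 and C9, and C9 and N2 form an imine with the methyl group on N2. The two barriers are taken from the minimum at the reactant end of the path; one level serves throughout, B3LYP-D3(BJ)/def2-SVP in the gas phase, for geometries and harmonic frequencies too; in this class one molecule passes through the saddle point. The energy that vibrations keep at absolute zero, the zero-point energy, differs between starting point and saddle point: that difference is added to the electronic barrier. In electronic energy the barrier is 84.1 kcal/mol, with zero-point energy 81.2 kcal/mol: this step's correction comes to -2.9 kcal/mol. -2.3 kcal/mol is the median correction over 194 of the class's steps, and -3.1 kcal/mol to -1.6 kcal/mol holds four in five of them; the step told here lies inside that range. A margin of 0.8 kcal/mol around the electronic barrier less 2.3 kcal/mol took in at least four in five of these steps: keep it for a further step. On this step the rule predicts 81.8 kcal/mol, the calculation finds 81.2 kcal/mol, 0.6 kcal/mol away, inside the margin.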